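`CC[C:3](CC)=[O+:7][O-:6].[OH2:2]`

Two ethyl groups sit on C3 and O7 is double-bonded to it, as drawn in `CC[C:3](CC)=[O+:7][O-:6].[OH2:2]>>CC[C:3](CC)([O:7][OH:6])[OH:2]`.

The step drawn here, read from left to right, is an addition of the O-H bond of a single water or alcohol molecule across a carbonyl oxide, computed in the gas phase.

The carbonyl oxide on the left has O7 formally positive and bonded on to O6, a terminal oxygen that is formally negative. Its partner is water, with O2 bonded to H2 and to a second hydrogen. The right side is one neutral molecule. There C3 bears a hydroxyl group through O2, and a peroxide chain runs from C3 through O7 to O6, with H2 on the end. C3 has four single bonds on this side, two to oxygen and two to ethyl carbons. C3-O2 is a new bond, and so is O6-H2. O2-H2 is gone. C3-O7 drops to a single bond.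

The energies are electronic, in the gas phase; both levels are run on one set of geometries, from B3LYP-D3(BJ)/def2-SVP; each reaction energy is taken between the separate, relaxed molecules of the two sides.

This step's reaction energy reads -44.9 kcal/mol at B3LYP-D3(BJ)/def2-SVP and -35.5 kcal/mol at B3LYP-D3(BJ)/def2-TZVP: the reaction energy shifts by +9.4 kcal/mol.

In this class, with 95 steps counted, the shift has its median at +8.8 kcal/mol; +6.6 kcal/mol to +10.3 kcal/mol holds eight of ten; among those counted, this step lies inside that span.

Given a further step of the class, the estimate of the reaction energy at B3LYP-D3(BJ)/def2-TZVP is the value at B3LYP-D3(BJ)/def2-SVP plus 8.8 kcal/mol, usually to within 2.2 kcal/mol (how far that span reaches from its median); the margin tells how well the one level can stand in for the other in this class, not how accurate either is.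

This step by the rule: -44.9 kcal/mol plus 8.8 kcal/mol comes to -36.1 kcal/mol, where B3LYP-D3(BJ)/def2-TZVP gives -35.5 kcal/mol; the two values lie 0.6 kcal/mol apart, inside the margin.

How often such an estimate holds was counted on some computed cases of the class; for further cases it may hold less often.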